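Here is the structure for these notes: `CC[C@H:8](C[OH:6])[N:4]([CH2:3]c1ccccn1)[C:5](=[O:1])[c:7]1c[nH]c(=O)c[cH:2]1`. I begin at the ethyl tail, which ends on C8, a stereocentre with one hydrogen. C8 also carries a hydroxymethyl arm, and the hydroxyl hydrogen on that arm is H6. From C8 the path steps onto N4, the amide nitrogen. N4 carries C3, a methylene leading to a pyridine ring, attached through the ring carbon beside the ring nitrogen. OrbMol v2 (a neural network potential) gave both geometries and energies. The last bond from N4 is the moving part, C5-N4, with C8 and C3 at the nitrogen end and O1 and C7 at the carbon end. No bond forms or breaks: this is a turn about the bond from carbon to nitrogen of a tertiary amide. C7 belongs to a pyridone ring, and C2 is the ring carbon beside it.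

The same drawing serves for start and end, which leaves the whole shape open. Which neighbour of N4 shares a side with O1, and does that swap? How far do the torsions run? Does C5-N4 stretch at the top, and does N4 stay planar there? Does H6 stay with O1? Does the pyridone ring sit still? What does the turn cost?

The side of O1 is held by C8 in the form it leaves and by C3 in the form it reaches. In the form it leaves the torsion O1-C5-N4-C8 is about 15°, at the transition state 71°, in the form it reaches about 150°. At the saddle point the torsion angle O1-C5-N4-C3 comes to -71°; it is about -155° in the form it leaves and about -10° in the form it reaches. At the saddle point both groups on N4 lean toward O1, one on each face of the carbonyl plane. Only one of the two ways over the top was computed.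

Next come the bonds at the centre. In the form it leaves C5-N4 is 1.36 Å, at the transition state 1.43 Å, in the form it reaches 1.37 Å. C5-O1 moves from 1.23 Å in the form it leaves to 1.22 Å at the saddle point and to 1.22 Å in the form it reaches. The sum of the three bond angles at N4 is 359° in the form it leaves, about 350° in the transition state and 357° in the form it reaches.

Now I follow the arm on C8. H6···O1 is 2.2 Å in the form it leaves, 2.0 Å at the saddle point and 3.1 Å in the form it reaches.

The far end of the carbonyl is next. The group joined through C5-C7 turns as well. At the saddle point the tilt about C5-C7, counted from flat, comes to about 0°; it is about 35° in the form it leaves and about 45° in the form it reaches. OrbMol v2 imitates ωB97M-V with def2-TZVPD.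

That leaves the energies. The measure is gas-phase electronic energy, from the first minimum. The climb tops out at a saddle point 9.3 kcal/mol above the start. The path began from a single initial conformer. From the far side, the same top stands as a return barrier of 7.6 kcal/mol. Counted from the start, the final form is 1.7 kcal/mol higher.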